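`C[N+:8](=[CH2:2])[N-:6]C(=O)C(F)(F)F.COC(=O)C[C:1]#[CH:5]`

Two new bonds, C2-C1 and N6-C5, have to be made in `C[N+:8](=[CH2:2])[N-:6]C(=O)C(F)(F)F.COC(=O)C[C:1]#[CH:5]>>COC(=O)C[C:1]1=[CH:5][N:6](C(=O)C(F)(F)F)[N:8](C)[CH2:2]1`. Nothing has to be broken outright. C2-N8 drops to a single bond, and C1-C5 goes from a triple bond to a double bond. The trifluoroacetyl group stays on N6, the methyl group stays on N8, and the side chain with the ester group stays on C1. The drawn product holds a five-membered ring.

As drawn, from left to right, this step is a 1,3-dipolar cycloaddition of an azomethine imine to an alkyne.

How high is the barrier to this step? The same saddle point can be quoted in several kinds of energy, at several levels and in several media, so which numbers go with which choice? And where does the step end?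

A convention has to stand before any energy can be named. What follows is electronic energy at ωB97M-V/def2-TZVP on geometries from B3LYP-D3(BJ)/def2-SVP in the gas phase, with each barrier counted from the separated molecules, wherever nothing else is named. For the saddle point between the two reactants, the calculation finds a 10.3 kcal/mol barrier at ωB97M-V/def2-TZVP//B3LYP-D3(BJ)/def2-SVP in the gas phase, in electronic energy, above the separated molecules.

What becomes of that figure once the vibrations of the nuclei enter? The same saddle point then comes out with an 11.6 kcal/mol barrier at ωB97M-V/def2-TZVP//B3LYP-D3(BJ)/def2-SVP in the gas phase, in electronic energy with zero-point energy, above the separated molecules.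

Thermal terms are the next thing to bring in. The same structures yield an 11.2 kcal/mol barrier at ωB97M-V/def2-TZVP//B3LYP-D3(BJ)/def2-SVP in the gas phase, in enthalpy, above the separated molecules.

The move from enthalpy to free energy comes next. The harmonic treatment returns a 25.0 kcal/mol barrier at ωB97M-V/def2-TZVP//B3LYP-D3(BJ)/def2-SVP in the gas phase, in free energy (harmonic, 1 atm), above the separated molecules.

A further choice concerns the low modes of the saddle point and of the reactants. The treatment of those modes brings a 25.8 kcal/mol barrier at ωB97M-V/def2-TZVP//B3LYP-D3(BJ)/def2-SVP in the gas phase, in free energy (low modes after Grimme, 1 atm), above the separated molecules.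

One choice remains for a free energy. The standard state of a free energy for dissolved molecules is the reference concentration at which each species is counted. With concentration as the reference, the harmonic treatment returns a 23.2 kcal/mol barrier at ωB97M-V/def2-TZVP//B3LYP-D3(BJ)/def2-SVP in the gas phase, in free energy (harmonic, 1 M), above the separated molecules. The low-mode treatment on that reference comes to a 23.9 kcal/mol barrier at ωB97M-V/def2-TZVP//B3LYP-D3(BJ)/def2-SVP in the gas phase, in free energy (low modes after Grimme, 1 M), above the separated molecules.

What happens when the geometries stay as they are and only the level of the energy changes? With the saddle point and the minima on both sides kept as optimised at B3LYP-D3(BJ)/def2-SVP, the barrier in electronic energy above the separated molecules in the gas phase comes to 3.7 kcal/mol at B3LYP-D3(BJ)/def2-SVP, 3.2 kcal/mol at B3LYP-D3(BJ)/6-31G(d), 11.2 kcal/mol at M06-2X/def2-TZVP, 3.0 kcal/mol at PBE0-D3(BJ)/def2-SVP and 10.3 kcal/mol at ωB97M-V/def2-TZVP.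

Each of these can also be placed beside the level of the geometries. One comparison keeps the functional and swaps the basis set. Set against B3LYP-D3(BJ)/def2-SVP, B3LYP-D3(BJ)/6-31G(d)//B3LYP-D3(BJ)/def2-SVP moves the barrier, counted from the separated molecules, by 0.5 kcal/mol: the two values count as about the same; both barriers are in electronic energy in the gas phase. Another changes the functional and the basis set at once. Set against B3LYP-D3(BJ)/def2-SVP, M06-2X/def2-TZVP//B3LYP-D3(BJ)/def2-SVP raises the barrier, counted from the separated molecules, by 7.5 kcal/mol; both barriers are in electronic energy in the gas phase. A third keeps the basis set and swaps the functional. Set against B3LYP-D3(BJ)/def2-SVP, PBE0-D3(BJ)/def2-SVP//B3LYP-D3(BJ)/def2-SVP moves the barrier, counted from the separated molecules, by 0.7 kcal/mol: the two values count as about the same; both barriers are in electronic energy in the gas phase.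

What does a surrounding continuum do to the barrier? Two liquids are on hand, each with two models. Take the first liquid. Going from the gas phase to a conductor-like polarizable continuum model of toluene at B3LYP-D3(BJ)/def2-SVP, in electronic energy, raises the barrier, counted from the separated molecules, by 3.5 kcal/mol. Going from the gas phase to the SMD (solvation model based on density) continuum model of toluene at B3LYP-D3(BJ)/def2-SVP, in electronic energy, raises the barrier, counted from the separated molecules, by 3.0 kcal/mol. The second liquid comes next. Going from the gas phase to a conductor-like polarizable continuum model of acetonitrile at B3LYP-D3(BJ)/def2-SVP, in electronic energy, raises the barrier, counted from the separated molecules, by 6.3 kcal/mol. Going from the gas phase to the SMD (solvation model based on density) continuum model of acetonitrile at B3LYP-D3(BJ)/def2-SVP, in electronic energy, raises the barrier, counted from the separated molecules, by 6.0 kcal/mol.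

Where, then, does the step lead? The step has a -54.2 kcal/mol reaction energy at B3LYP-D3(BJ)/def2-SVP in the gas phase, in electronic energy, between the minima at the two ends of the path. The path shows a -54.1 kcal/mol reaction energy at ωB97M-V/def2-TZVP//B3LYP-D3(BJ)/def2-SVP in the gas phase, in electronic energy, between the minima at the two ends of the path.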